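What does this sulfur ring do when it comes apart, and how high is the barrier on the way?

Start with what sits on each atom in `C[C@H:4]1[CH:7]=[C:8](C2OCCO2)[CH2:1][S:5]1(=O)=O>>C/[CH:4]=[CH:7]/[C:8](C1OCCO1)=[CH2:1].O=[S:5]=O`. The ring on the left has five members: four carbons and one sulfur. The sulfur S5 carries two oxygens and is bonded to two carbons, C4 and C1. C4 bears a methyl group and one hydrogen, and it is a stereocentre as drawn, while C1 is a plain methylene. Next to C4 stands C7, which carries only a hydrogen. Next to C1 stands C8, which carries the dioxolanyl group, a second five-membered ring with two oxygens in it. C7 and C8 share the one carbon-carbon double bond of the sulfur ring.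

Now look across the arrow. The right side holds two molecules, the diene `[CH2:1]=[C:8](/[CH:7]=[CH:4]/C)C1OCCO1` and sulfur dioxide `O=[S:5]=O`. The sulfur leaves with its two oxygens and nothing else, so both of its bonds to carbon must go: C4-S5 breaks and C1-S5 breaks. The carbons C1, C8, C7 and C4 stay joined as one chain. Along that chain, C4-C7 rises to a double bond, C8-C1 rises to a double bond, and C7-C8 drops to a single bond. The methyl group stays on C4, the dioxolanyl group stays on C8, and nothing changes inside the dioxolanyl ring. C4 is no stereocentre in the diene, and the C4-C7 double bond is drawn with the methyl group and C8 on opposite sides. All five bond changes belong to the same step, with one saddle point between the ring and the two products.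

So how high is that saddle point?

Energies are electronic, at B3LYP-D3(BJ)/def2-SVP; the barrier is counted from the minimum at the reactant end of the path; each number in a solvent rests on single points at the gas-phase geometries and is set against the gas phase; 0.5 kcal/mol or less counts as about the same.

For this loss of sulfur dioxide, the calculation arrives at a barrier of 17.0 kcal/mol in the gas phase.

Acetonitrile raises the barrier by 1.7 kcal/mol in the conductor-like model and raises it by 1.7 kcal/mol in SMD.

Toluene raises the barrier by 1.0 kcal/mol in the conductor-like model and raises it by 0.8 kcal/mol in SMD.

Of the two solvents in the conductor-like model, acetonitrile gives the higher barrier, by 0.7 kcal/mol.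

The charges are IAO charges.

The labelled atoms are the carbons C1, C4, C7 and C8 and the sulfur S5, and the bonds that change at them are C4-S5 and C1-S5, which break, C4-C7 and C8-C1, which rise to double bonds, and C7-C8, which drops to a single bond.

At the transition state the labelled atoms bear 0.64 e less charge, signs aside, than at the reactant end of the path.

Of every 100 steps computed alike whose labelled atoms bear over 0.10 e less charge, signs aside, at the transition state, acetonitrile in the conductor-like model lowers the barrier in 31, leaves it about the same in 36 and raises it in 33: this step is one of the 33 with the higher barrier; in SMD acetonitrile raises this step's barrier. On the same geometries the more reliable ωB97M-V/def2-TZVP gives this step a gas-phase barrier of 31.2 kcal/mol.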